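`CC(=O)[N-:4][N+:2](C)=[CH2:6].CS[C:9]#[CH:7]`

An acetyl group sits on N4 and a methyl group on N2 in `CC(=O)[N-:4][N+:2](C)=[CH2:6]`. N2 is bonded to N4 and double-bonded to C6, a methylene end with two hydrogens and no other substituent. N2 carries a formal positive charge and N4 a formal negative one, and the molecule as a whole is neutral. The second molecule, `CS[C:9]#[CH:7]`, is a small sulfide with a carbon-carbon triple bond at its end: C9 carries a methylthio group through sulfur, and C7 carries one hydrogen.

Two bonds form between these molecules: C6-C7, between the methylene carbon and the hydrogen-bearing end of the triple bond, and N4-C9, between the acetyl-bearing nitrogen and the sulfur-bearing carbon. Inside the partners, C6-N2 drops to a single bond and C7-C9 drops from a triple to a double bond, and the formal charges on N2 and N4 are gone.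

The product, `CS[C:9]1=[CH:7][CH2:6][N:2](C)[N:4]1C(C)=O`, has a new five-membered ring with two nitrogens and three carbons. In it C9 bears the sulfur, N4 and a double bond to C7, and C6 is a methylene group between C7 and N2.

For this reaction's class there is a card (the numbers of one class's reactions, counted together), made from 42 reactions that we computed ourselves; as drawn, each is a 1,3-dipolar cycloaddition of an azomethine imine to an alkyne; all of them pair an azomethine imine with a terminal alkyne; where a reaction has more than one path, the card counts the one that bonds the substituted carbon of the alkyne to the nitrogen end of the dipole. Electronic energies throughout, at ωB97M-V/def2-TZVP//B3LYP-D3(BJ)/def2-SVP in the gas phase; barriers are measured from the separated molecules. The card's median barrier is 9.9 kcal/mol, and eight of ten of its barriers lie between 4.4 kcal/mol and 13.3 kcal/mol. As an estimate for a member left out, the median of the others has a mean absolute error of 2.7 kcal/mol; for 43% of the members it lies within two kcal/mol. For this reaction the estimate, the median of the other members, is 10.0 kcal/mol. The calculation on this reaction itself puts the barrier at 8.9 kcal/mol. Against the card's middle eight tenths this barrier lies inside the span. Estimate and calculation lie 1.1 kcal/mol apart, the estimate too high; on the mean the card errs by 2.7 kcal/mol, so this miss is the smaller. At the saddle point, for C6-C7 the card's middle eight tenths run from 2.05 Å to 2.28 Å, the card's estimate is 2.15 Å, the calculated length 2.09 Å; for N4-C9 the card's middle eight tenths run from 2.39 Å to 2.62 Å, the card's estimate is 2.50 Å, the calculated length 2.76 Å.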